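As drawn, `C1CCC(/[CH:2]=[CH:3]\[CH2:9][O:7][CH:4]=[CH2:1])C1` is an allyl vinyl ether. The oxygen O7 carries a vinyl group on one side, made of C4 and the terminal methylene C1, and on the other side the methylene C9. C9 is joined to the alkene carbon C3, which is double-bonded to C2, and C2 bears a cyclopentyl ring. The ring and the C9 methylene stand cis across that double bond. No other group sits on the reacting atoms; everything else there is hydrogen.

The product is `C1CCC([C@@H:2]([CH2:1][CH:4]=[O:7])[CH:3]=[CH2:9])C1`, an aldehyde with a terminal vinyl group. To get there, C1-C2 forms and O7-C9 breaks. Around them the double bonds move: C4-O7 rises to a double bond, C9-C3 rises to a double bond, C1-C4 drops to a single bond, and C3-C2 drops to a single bond. C2 becomes a stereocentre that carries the cyclopentyl ring, the new vinyl group and the chain to the aldehyde. At the transition state the reacting atoms form a ring of six atoms, and its shape is a boat.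

A forecaster who saw only these structures reasoned that the shift is pericyclic with no intermediate, so that the path would pass over a single saddle. The forecaster argued that the boat brings eclipsing around the ring and pushes the two flanking pi bonds toward each other, so it expected a penalty over the other folded arrangement. It reasoned that an ether with only an alkyl group on C2 would have no help from substituents, and that the barrier should carry the boat's penalty on top of an ordinary value. The forecaster thought that the breaking carbon-oxygen bond would be helped by the developing carbonyl at C4 and by allylic character at C9, so its stretching should come ahead of the closing of the carbon-carbon bond. The forecaster judged the changes balanced enough that the saddle should sit midway.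

Now the path itself, from the ether end to the aldehyde end. On conventions, what follows is electronic energy at B3LYP-D3(BJ)/def2-SVP in the gas phase wherever nothing else is named, with each barrier counted from the minimum at the reactant end of the path. Also, the bond orders are of Wiberg's kind, in the IAO basis and the charges are IAO charges.

The two things to watch are the gap between the carbon ends and the link from the oxygen to its methylene. On the way up, 26% into the stretch of the path in which the bonds change, the electronic energy at B3LYP-D3(BJ)/def2-SVP in the gas phase stands at 30.3 kcal/mol above the minimum at the reactant end of the path; C1-C2 is 2.62 Å long (bond order 0.13), O7-C9 is 1.84 Å long (0.56).

The top of the path shows a 32.5 kcal/mol barrier in electronic energy above the minimum at the reactant end of the path at B3LYP-D3(BJ)/def2-SVP in the gas phase. On the same geometries, a second method gives a 38.4 kcal/mol barrier in electronic energy above the minimum at the reactant end of the path at ωB97M-V/def2-TZVP//B3LYP-D3(BJ)/def2-SVP in the gas phase. Regarding the height, the blind forecast of 33.0 kcal/mol for the barrier in electronic energy above the minimum at the reactant end of the path at B3LYP-D3(BJ)/def2-SVP in the gas phase came out 0.5 kcal/mol too high, which counts as a hit.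

Where does that top lie within the bond changes? The blind forecast that the transition state would be central holds: judged by how far the bond changes have come, the transition state is central.

Beyond the top, look again at the same two distances and their bond orders: 49% into the stretch of the path in which the bonds change, the electronic energy at B3LYP-D3(BJ)/def2-SVP in the gas phase stands at 31.6 kcal/mol above the minimum at the reactant end of the path; C1-C2 is 2.38 Å long (bond order 0.38), O7-C9 is 2.12 Å long (0.25).

Which of the two bonds moves ahead of the other? As for the sequence, the blind forecast that O7-C9 would change before C1-C2 along the path holds: along the path C1-C2 lags behind O7-C9.

What remains is whether the path pauses anywhere between ether and aldehyde. The forecast that the path would run in one stage holds: along the path the bonds change in one stage.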